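Question: for the reaction drawn below, which bonds change, do they change together or one after the other, where does the transition state lie, and how high is the barrier?

The answer starts at the reactant end of the path, with the two molecules as drawn: `[BH3-:7][NH3+:4].C/[N:6]=[CH:3]/c1cccc(Cl)c1>>[BH2:7][NH2:4].C[NH:6][CH2:3]c1cccc(Cl)c1`. The step drawn here, read from left to right, is a transfer of two hydrogens from an amine borane to an imine.

On the left stands the amine borane `[BH3-:7][NH3+:4]`. Its boron, B7, carries three hydrogens and a formal negative charge. Its nitrogen, N4, carries three hydrogens and a formal positive charge, and B7 and N4 are joined by a single bond. Of these hydrogens, H7 on B7 and H4 on N4 are the two that react. Beside it stands the imine `C/[N:6]=[CH:3]/c1cccc(Cl)c1`, in which N6 bears a methyl group and is joined by a double bond to C3, while C3 bears one hydrogen and a benzene ring with a chlorine substituent.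

Comparing the two sides of the arrow settles the bookkeeping. H4 moves from nitrogen to nitrogen, and H7 moves from boron to carbon. Two bonds form, H4-N6 and H7-C3. Two bonds break, H4-N4 and B7-H7. C3-N6 drops to a single bond, which turns the imine into the amine `CNCc1cccc(Cl)c1`. The boron and nitrogen atoms remain joined in `BN`, each now with two hydrogens and with the formal charges gone.

Three things stay open. Do the four bonds to H4 and H7 change together or one after the other? Where on the path does the transition state lie? How high is it above the two partners?

For the numbers that answer these, the level is B3LYP-D3(BJ)/def2-SVP in the gas phase and the energies are given in electronic energy, unless something else is named; a barrier is counted from the complex of the two partners. Throughout, by bond order is meant the Wiberg bond order in the IAO basis.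

Take the path from the reactant side and look at each hydrogen between the atom that holds it on the left of the arrow and the atom that holds it on the right: H4 between N4 and N6, H7 between B7 and C3. 2% into the stretch of the path in which the bonds change, the electronic energy at B3LYP-D3(BJ)/def2-SVP in the gas phase stands at 8.3 kcal/mol above the complex of the two partners; H4-N6 is 1.70 Å long (bond order 0.13), H7-C3 is 2.12 Å long (0.04), H4-N4 is 1.05 Å long (0.77), B7-H7 is 1.22 Å long (0.92).

The next place to look is the top of the climb, for its position and its height. The transition state comes at 43% of the stretch of the path in which the bonds change, and judged by how far the bond changes have come, the transition state is early. The calculation gives a barrier in electronic energy above the complex of the two partners at B3LYP-D3(BJ)/def2-SVP in the gas phase that comes to 19.1 kcal/mol. Beside it stands a barrier in electronic energy above the complex of the two partners at ωB97M-V/def2-TZVP//B3LYP-D3(BJ)/def2-SVP in the gas phase that comes to 23.1 kcal/mol.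

Now the question of the sequence, taken hydrogen by hydrogen. The path runs in one stage. Around H4, H4-N6 reaches half of its change at 44% of the stretch of the path in which the bonds change, and H4-N4 reaches half of its change at 44% of that stretch. Around H7, H7-C3 reaches half of its change at 54% of that stretch, and B7-H7 reaches half of its change at 51% of that stretch. At the transition state, H4-N4 and H4-N6 are about equally far along.

The next place to look lies past the transition state, with the same four bonds in view. What holds H4 and H7 there? 74% into the stretch of the path in which the bonds change, the electronic energy at B3LYP-D3(BJ)/def2-SVP in the gas phase stands at 2.0 kcal/mol below the complex of the two partners; H4-N6 is 1.02 Å long (bond order 0.82), H7-C3 is 1.15 Å long (0.78), H4-N4 is 1.75 Å long (0.09), B7-H7 is 1.75 Å long (0.13).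

At 74% of that stretch the path is not yet at its end: the energy there lies 16.5 kcal/mol above the minimum at the product end of the path. In the calculation, the step has a reaction energy of -18.5 kcal/mol in electronic energy between the minima at the two ends of the path at B3LYP-D3(BJ)/def2-SVP in the gas phase.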